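Which bonds have to be made and broken in `C[C:9]1(C)[S:2][CH:8]=[CH:7][CH:4]=[C:5]1c1cc(F)cc(F)c1>>C[C:9](C)=[C:5](c1cc(F)cc(F)c1)/[CH:4]=[CH:7]\[CH:8]=[S:2]`? S2-C9 breaks. No two atoms that stand apart on the left are joined on the right, and every other change lies in the order of bonds between atoms that stay neighbours.

As drawn, from left to right, this step is a six-electron ring opening of a 2H-thiopyran, in which the bond from sulfur to the saturated ring carbon breaks, to an open-chain thiocarbonyl compound with a cis middle double bond.

What is the molecule on the left? It holds a six-membered ring of one sulfur atom and five carbon atoms. S2 has single bonds to C8 and C9. C8 and C7 share a double bond, C4 and C5 share another, and the single bond C4-C7 links these two into a diene. C9 closes the ring through its single bonds to S2 and C5, and it carries no double bond.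

What stands on the right? The ring is gone, and an open chain runs from S2 to C9. Along that chain, S2-C8 rises to a double bond, which makes S2 the thiocarbonyl end. C7-C8 drops to a single bond, C4-C7 rises to a double bond, C5-C4 drops to a single bond, and C9-C5 rises to a double bond.

What sits at the reacting atoms? C9 bears two methyl groups, and these stand at the far end of the chain from S2. C5 bears a phenyl ring with a fluorine atom on each of its two meta positions. C8, C7 and C4 bear one hydrogen each. S2 bears no further group.

The two levels differ in how the energy is computed, not in the structures: the geometries are those of B3LYP-D3(BJ)/def2-SVP; by reaction energy is meant the difference between the reactant and the product, each at its lowest located minimum; all energies are electronic energies in the gas phase. From B3LYP-D3(BJ)/def2-SVP to ωB97M-V/def2-TZVP this step's reaction energy goes from 15.9 kcal/mol to 19.4 kcal/mol: the reaction energy shifts by +3.5 kcal/mol. For this class (290 counted steps), the median shift is +5.6 kcal/mol and eight of ten fall between +3.8 kcal/mol and +7.0 kcal/mol; this step, one of those counted, lies under that span. For a further step of this class, add 5.6 kcal/mol to the value at B3LYP-D3(BJ)/def2-SVP, and the result estimates that step's reaction energy at ωB97M-V/def2-TZVP, allowing 1.8 kcal/mol (how far that span reaches from its median); the margin is on the shift between the two levels alone, not on how accurate either level is. Applied to this step, the rule turns 15.9 kcal/mol into 21.5 kcal/mol (plus 5.6 kcal/mol), against 19.4 kcal/mol at ωB97M-V/def2-TZVP; the two values lie 2.1 kcal/mol apart, outside the margin.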